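Two bonds have to be made in `C/[N+:3]([CH2-:1])=[CH:4]/C#N.Br[C:8]#[CH:2]>>C[N:3]1[CH2:1][CH:2]=[C:8](Br)[C@@H:4]1C#N`: C4-C8 forms at one end of the alkyne and C1-C2 forms at the other, and no bond is drawn as breaking. One molecule is a neutral three-atom chain of C1, N3 and C4, with a formal positive charge on N3 and a formal negative charge on C1. C1 is a bare methylene end, and a carbon-nitrogen double bond runs from N3 to C4. N3 also carries a methyl group, and C4 carries one hydrogen and a cyano group, drawn trans to that methyl group across the double bond. The other molecule is bromoacetylene: C8 bears the bromine and C2 the hydrogen. C8-C2 drops from a triple to a double bond. What is new in the product is a five-membered ring of N3, C1, C2, C8 and C4, with N3 now neutral, the bromine on an alkene carbon at C8, and C4 now a saturated ring carbon.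

We have computed 33 reactions of this reaction's class ourselves and counted them into a card (a summary in numbers, counted over reactions of one class); as drawn, each of them is a 1,3-dipolar cycloaddition of an azomethine ylide to an alkyne; these reactions all pair an azomethine ylide with a terminal alkyne; for each the path counted is the one that bonds the substituted carbon of the alkyne to the substituted carbon end of the dipole and takes the dipole in the form with the group on its substituted carbon end trans to its N-methyl group; each holds 8 to 11 non-hydrogen atoms in all. At ωB97M-V/def2-TZVP//B3LYP-D3(BJ)/def2-SVP in the gas phase, all energies are electronic; a barrier counts from the separated molecules. With 1.0 kcal/mol as their median, eight of ten of the card's barriers fall between -1.0 kcal/mol and 3.8 kcal/mol; where a barrier bears a minus sign the saddle point lies below the separated molecules. The card checks itself: one member is left out and estimated by the median of the rest, and so each in turn; the mean miss is 1.9 kcal/mol, and for 58% of the members the estimate comes within two kcal/mol. This reaction's own estimate, made without it, is 0.9 kcal/mol. 3.1 kcal/mol is the barrier from this reaction's own calculation. The range of eight in ten of the card's barriers has this one inside it. The estimate came out 2.2 kcal/mol too low, a miss about as large as the card's mean error of 1.9 kcal/mol. Of the two forming bonds the card counts, in each reaction, the shorter and the longer; at the saddle point, the card has the shorter forming bond (C1-C2 here) between 2.29 Å and 2.53 Å in eight of ten reactions and estimates 2.44 Å; calculated: 2.45 Å; the card has the longer forming bond (C4-C8 here) between 2.52 Å and 2.72 Å in eight of ten reactions and estimates 2.61 Å; calculated: 2.53 Å.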